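`CCC[C:4]#[N+:3][S-:8].CC(=O)[C:6]#[CH:7]`

Start with the groups on the reacting atoms. The nitrile sulfide carries a propyl group on C4, with N3 next to it and S8 at the end of the chain; N3 is drawn with a positive formal charge and S8 with a negative one. On the alkyne, an acetyl group sits on C6, and C7 carries a hydrogen. The whole change as drawn is `CCC[C:4]#[N+:3][S-:8].CC(=O)[C:6]#[CH:7]>>CCC[c:4]1[n:3][s:8][c:6](C(C)=O)[cH:7]1`. Two new bonds form, C4-C7 and S8-C6. The product is a five-membered ring with the propyl group and the acetyl group on it. The step drawn here, read from left to right, is a 1,3-dipolar cycloaddition of a nitrile sulfide to an alkyne.

When I plan a reaction I want one number for the barrier, but a computed barrier comes in several versions. How high is this one? Which kind of energy is it given in, and where does the count start? How far does the figure move from one kind of energy to the next?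

First the convention: barriers are counted from the separated molecules; unless something else is named they are given in electronic energy, in the gas phase, at ωB97M-V/def2-TZVP//B3LYP-D3(BJ)/def2-SVP. On that footing the step has a barrier in electronic energy above the separated molecules at ωB97M-V/def2-TZVP//B3LYP-D3(BJ)/def2-SVP in the gas phase that comes to 7.5 kcal/mol.

Zero-point energy is the vibrational energy that every molecule keeps even in its lowest state. Next comes a barrier in electronic energy with zero-point energy above the separated molecules at ωB97M-V/def2-TZVP//B3LYP-D3(BJ)/def2-SVP in the gas phase that comes to 8.1 kcal/mol. After that stands a barrier in enthalpy above the separated molecules at ωB97M-V/def2-TZVP//B3LYP-D3(BJ)/def2-SVP in the gas phase that comes to 7.8 kcal/mol.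

What happens once free energy comes in? The climb comes out as a barrier in free energy (harmonic, 1 atm) above the separated molecules at ωB97M-V/def2-TZVP//B3LYP-D3(BJ)/def2-SVP in the gas phase that comes to 20.0 kcal/mol. Two choices remain inside free energy: the treatment of the low modes and the standard state. Changing the low modes gives a barrier in free energy (low modes after Grimme, 1 atm) above the separated molecules at ωB97M-V/def2-TZVP//B3LYP-D3(BJ)/def2-SVP in the gas phase that comes to 21.0 kcal/mol. Changing the standard state as well gives a barrier in free energy (low modes after Grimme, 1 M) above the separated molecules at ωB97M-V/def2-TZVP//B3LYP-D3(BJ)/def2-SVP in the gas phase that comes to 19.1 kcal/mol, and the harmonic treatment in that same state gives a barrier in free energy (harmonic, 1 M) above the separated molecules at ωB97M-V/def2-TZVP//B3LYP-D3(BJ)/def2-SVP in the gas phase that comes to 18.1 kcal/mol.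

Does the count start with the two molecules apart, or with the complex they form? The second starting point gives a barrier in electronic energy above the complex of the two partners at ωB97M-V/def2-TZVP//B3LYP-D3(BJ)/def2-SVP in the gas phase that comes to 16.0 kcal/mol. The method behind the geometries has its own gap between these two starting points. Counted from the complex of the two partners the barrier in electronic energy at B3LYP-D3(BJ)/def2-SVP in the gas phase is 11.4 kcal/mol higher than counted from the separated molecules. Keep basis-set superposition in mind: with a double-zeta basis, partners that sit close use each other's basis functions, so the complex and the saddle point both come out a few kcal/mol too low relative to the separated molecules.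

The step has a reaction energy of -73.0 kcal/mol in electronic energy between the minima at the two ends of the path at B3LYP-D3(BJ)/def2-SVP in the gas phase. It also has a reaction energy of -79.7 kcal/mol in electronic energy between the minima at the two ends of the path at ωB97M-V/def2-TZVP//B3LYP-D3(BJ)/def2-SVP in the gas phase.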